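`c1ccc([N+:2](=[CH2:3])[O-:7])cc1.CO[CH:9]=[CH2:5]`

What stands on the reacting atoms, and what can be said of them before any number is brought in? All four members share the molecule `[CH2:3]=[N+:2]([O-:7])c1ccccc1`. Its nitrogen N2 carries a phenyl ring, the oxygen O7 and the methylene carbon C3. As drawn, N2 bears a formal plus charge and O7 a formal minus charge. The other molecule is an alkene with a bare methylene end, C5, and a substituted carbon, C9. The whole change can be read from the methoxy member, `c1ccc([N+:2](=[CH2:3])[O-:7])cc1.CO[CH:9]=[CH2:5]>>CO[C@H:9]1[O:7][N:2](c2ccccc2)[CH2:3][CH2:5]1`. Two bonds form, C3-C5 and O7-C9. C3-N2 and C5-C9, each drawn double, drop to a single bond. The ring that closes holds five atoms: O7, N2, C3, C5 and C9.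

What differs, then, and where does it sit? The four alkenes are `[CH2:5]=[CH:9]OC`, `[CH2:5]=[CH:9][N+](=O)[O-]`, `[CH2:5]=[CH:9]C(F)(F)F` and `[CH2:5]=[CH:9]C=O`. In each of them the varied group stands directly on C9, the atom that receives O7, and C5 carries no group at all. Grouped by the atom that touches C9, the methoxy member has an oxygen there and the nitro member a nitrogen. The trifluoromethyl and formyl members both have a carbon there, in one case bearing three fluorines and in the other a carbonyl oxygen.

What can the drawings alone support? A forecaster who saw only the structures built an argument on the orbitals of the alkene. The forecaster reasoned that the nitro group would pull the empty orbital down the most and would give the lowest barrier. The forecaster judged the formyl group a weaker partner of the same sort and expected it to come next. The forecaster reasoned that the methoxy group would raise the filled orbital and that its barrier would stand above those two. The forecaster argued that the trifluoromethyl group could not conjugate and that it would move neither orbital much; its barrier was expected to be the highest of the four.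

How high are the barriers, then? Here the level is ωB97M-V/def2-TZVP//B3LYP-D3(BJ)/def2-SVP in the gas phase, energies are told in electronic energy and a barrier is measured from the separated molecules, save where something else is named. The blind forecast that the barriers would rise in the order the nitro member, the formyl member, the methoxy member and the trifluoromethyl member holds as far as the calculation tells them apart: in rising order of the barrier in electronic energy above the separated molecules at ωB97M-V/def2-TZVP//B3LYP-D3(BJ)/def2-SVP in the gas phase: the nitro member, 4.8 kcal/mol, and the formyl member, 5.8 kcal/mol, about the same; the trifluoromethyl member, 7.9 kcal/mol, and the methoxy member, 8.7 kcal/mol, about the same.

How wide is the series as a whole? The four barriers cover a range of 3.9 kcal/mol between the lowest and the highest value of the barrier in electronic energy above the separated molecules at ωB97M-V/def2-TZVP//B3LYP-D3(BJ)/def2-SVP in the gas phase in the series. What of the other method on hand? The series there covers a range of 5.0 kcal/mol between the lowest and the highest value of the barrier in electronic energy above the separated molecules at B3LYP-D3(BJ)/def2-SVP in the gas phase in the series.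

Where on the path do these transition states lie, and how far have the new bonds come? The charges are IAO charges and the bond orders are of Wiberg's kind, in the IAO basis, at B3LYP-D3(BJ)/def2-SVP. The transition state is early in all four members. C3-C5 has covered 44% of the way to its product bond order at the transition state of the nitro member, and O7-C9 has covered 22% of the way to its product bond order. Now the trifluoromethyl member: C3-C5 has covered 39% of the way to its product bond order at the transition state of the trifluoromethyl member, and O7-C9 has covered 28% of the way to its product bond order. At the transition state of the methoxy member, C3-C5 is further along than O7-C9, and at the transition state of the formyl member, O7-C9 is less advanced than C3-C5. The formyl member's transition state is endo and s-cis: the carbonyl group on C9 has its oxygen on the same side of its bond to C9 as the double bond C5-C9.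

How far apart do C3 and C5 stand at that point? In rising order of the length of C3-C5 at the transition state: the formyl member, 2.08 Å, and the nitro member, 2.08 Å, about the same; the methoxy member, 2.14 Å, and the trifluoromethyl member, 2.15 Å, about the same.

Does the reaction energy go along with the barrier here? In rising order of the reaction energy in electronic energy between the separate, relaxed molecules of the two sides at ωB97M-V/def2-TZVP//B3LYP-D3(BJ)/def2-SVP in the gas phase: the methoxy member, -43.4 kcal/mol; the nitro member, -41.9 kcal/mol; the trifluoromethyl member, -39.3 kcal/mol; the formyl member, -37.3 kcal/mol. Among the four members, in three of the four pairs that differ in both, the lower barrier in electronic energy above the separated molecules at ωB97M-V/def2-TZVP//B3LYP-D3(BJ)/def2-SVP in the gas phase goes with the higher reaction energy between the separate, relaxed molecules of the two sides, in the other one with the lower.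

Next come the charges on the atoms of the ring. What does O7 carry at the transition state? In rising order of the charge on O7 at the transition state: the methoxy member, -0.52 e; the trifluoromethyl member, -0.43 e, and the formyl member, -0.42 e, and the nitro member, -0.41 e, about the same. And C9, the atom with the varied group? In rising order of the charge on C9 at the transition state: the formyl member, -0.16 e, and the trifluoromethyl member, -0.15 e, about the same; the nitro member, -0.07 e; the methoxy member, 0.11 e. Does the charge on C9 go along with the barrier? Among the four members, in two of the three pairs that differ in both, the lower barrier in electronic energy above the separated molecules at ωB97M-V/def2-TZVP//B3LYP-D3(BJ)/def2-SVP in the gas phase goes with the more negative charge on C9 at the transition state, in the other one with the more positive: the two do not go one way together; in one further pair the barrier differs though that charge does not.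

The other alkene carbon is C5. Does its charge go along with the barrier? The calculation has a charge of -0.34 e on C5 at the transition state of the methoxy member and a charge of -0.28 e on C5 at the transition state of the nitro member. Beside them stand a charge of -0.29 e on C5 at the transition state of the trifluoromethyl member and a charge of -0.26 e on C5 at the transition state of the formyl member. Among the four members, in every pair that differs in both, the lower barrier in electronic energy above the separated molecules at ωB97M-V/def2-TZVP//B3LYP-D3(BJ)/def2-SVP in the gas phase goes with the less negative charge on C5 at the transition state; in one further pair the barrier differs though that charge does not.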